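The 4-(methoxycarbonyl)phenyl member: `COC(=O)c1ccc([S@@:9](=O)[O:2][CH2:6][CH:1]=[CH2:5])cc1>>COC(=O)c1ccc([S@:9](=O)([CH2:5][CH:1]=[CH2:6])=[O:2])cc1`

The isobutyl member: `CC(C)C[S@@:9](=O)[O:2][CH2:6][CH:1]=[CH2:5]>>CC(C)C[S@:9](=O)([CH2:5][CH:1]=[CH2:6])=[O:2]`

As drawn, from left to right, either reaction is a [2,3] rearrangement of an allyl sulfinate to an allyl sulfone.

Same in both: a sulfur, S9, holding one doubly bonded oxygen that takes no part in the change and a single bond to O2. From O2 an allyl chain runs through C6 and C1 to C5, with the double bond drawn between C1 and C5, and C5 is the terminal methylene.

The bond changes are shared by the pair. C5-S9 forms, joining that terminal methylene to sulfur. C6-O2 breaks. C5-C1 drops to a single bond, C1-C6 rises to a double bond, and O2-S9 rises to a double bond. At the transition state the reacting atoms S9, O2, C6, C1 and C5 form a ring of five atoms.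

Only one group differs, the one on S9, and it sits directly on an atom that gains a bond. In the 4-(methoxycarbonyl)phenyl member it is a benzene ring bound to S9 through a ring carbon, with a methyl ester para to sulfur. In the isobutyl member it is a branched four-carbon chain bound to S9 through its methylene. No bond inside either group changes.

Each product is an allyl sulfone: S9 carries two doubly bonded oxygens, the unchanged group and the allyl unit, now bound through C5, with its double bond between C1 and C6.

One set of geometries, from B3LYP-D3(BJ)/def2-SVP, serves both kinds of energy, and the harmonic frequencies come from there too; two barriers that lie 1.0 kcal/mol or less apart count as too close to call; every barrier below is computed at B3LYP-D3(BJ)/def2-SVP in the gas phase; the two barriers have the same kind of zero: the reactant at its lowest located minimum; the free energies are for 298.15 K, each molecule taken as an ideal gas at 1 atm. The barriers in electronic energy are 35.0 kcal/mol for the 4-(methoxycarbonyl)phenyl member and 34.3 kcal/mol for the isobutyl member: the two lie 0.7 kcal/mol apart, too close to call. In free energy, the 4-(methoxycarbonyl)phenyl member has a barrier of 35.1 kcal/mol and the isobutyl member one of 33.9 kcal/mol; the gap is 1.2 kcal/mol, and the lower barrier is the isobutyl member's. From electronic energy to free energy the 4-(methoxycarbonyl)phenyl member's barrier moves by +0.1 kcal/mol and the isobutyl member's by -0.4 kcal/mol; the gap, the isobutyl member's barrier less the 4-(methoxycarbonyl)phenyl member's, goes from -0.7 kcal/mol to -1.2 kcal/mol: a move of 0.5 kcal/mol. For the 97 pairs counted in this class, which 65 reactions make up, the sizes of the moves have these medians: 0.5 kcal/mol for a barrier, 0.7 kcal/mol for a gap; for eight of ten gaps the move is 1.4 kcal/mol or less; where the gap is called in electronic energy, in 66 pairs, the order holds in free energy in 44, turns in none and is too close to call in 22; this pair is among those counted. Where a further pair of the class comes in, the gap in electronic energy stands for the gap in free energy, give or take 1.4 kcal/mol in eight cases of ten; the barriers themselves move no further in this class: 0.5 kcal/mol in the median against 0.7 kcal/mol; none of these numbers says how accurate the harmonic treatment is. Worked on this pair: a move of 0.5 kcal/mol, within the allowance of 1.4 kcal/mol; in electronic energy the two are too close to call; in free energy the isobutyl member has the lower barrier.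

How often such an estimate holds was counted on some computed cases of the class; for further cases it may hold less often.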